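In `C[C@@]1(CO)[C@H](O)CC[C@@]2(C)C(CCC3=CCOC3=O)=C(C[N:1](CCC[CH2:9][Br:3])Cc3ccccc3)CC[C@H]12>>C[C@@]1(CO)[C@H](O)CC[C@@]2(C)C(CCC3=CCOC3=O)=C(C[N+:1]3(Cc4ccccc4)CCC[CH2:9]3)CC[C@H]12.[Br-:3]`, N1-C9 has to form and C9-Br3 has to break. In kind, the step is a ring closure in which an amine drives out bromide from its own chain. In the reactant, N1 is a neutral tertiary amine nitrogen with three carbon groups: a benzyl group, a methylene linked to the ring alkene, and a four-carbon chain. C9 is the terminal methylene of that chain, and it bears Br3. The two hydroxyl groups and the unsaturated lactone hold no atom of the changing bonds. A new saturated five-membered ring appears in the product. There, N1 bears a formal positive charge, and Br3 is a bromide anion.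

How close are N1 and C9 at the saddle point, and how stretched is C9-Br3? The reactant has C9-Br3 at 1.96 Å at the start of the path. Against this stands the saddle point, with lengths of 2.11 Å for N1-C9 and 2.47 Å for C9-Br3 in the transition structure, and the product has N1-C9 measuring 1.53 Å in the path's last minimum. How much bonding do the two distances at the saddle point carry? Here, Wiberg bond orders were taken from GFN2-xTB. The computation finds a bond order of 0.30 for N1-C9 at the saddle and a bond order of 0.57 for C9-Br3.

How high is the barrier to this ring closure, and where does the step finish? The source of both energies and geometries is a neural network potential named OrbMol v2. Throughout, the scale is gas-phase free energy (low modes treated after Grimme, 298 K, 1 atm), from the starting minimum, except where stated. The climb comes out as a 20.8 kcal/mol barrier. The step closes with a 2.0 kcal/mol reaction energy from start to end of the path, the products staying together as an ion pair. One starting conformer stands behind the barrier. The potential imitates ωB97M-V with def2-TZVPD. The reaction energy is uphill only because nothing solvates the ions in the gas phase: in a polar solvent such a ring closure runs downhill, to the ammonium salt.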